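In `O=[C:6]([CH:9]=[N+:4]=[N-:5])[CH2:1]c1ccncc1>>[N:5]#[N:4].O=[C:6]=[CH:9][CH2:1]c1ccncc1`, a diazo group sits on C9, a carbonyl group sits on the adjacent C6, and the methylene carbon C1, bonded to C6, carries a pyridine ring through the ring carbon opposite the ring nitrogen. The step drawn here, read from left to right, is a Wolff rearrangement. The reactant is a diazo ketone: C9 bears one hydrogen and is doubly bonded to N4, which carries the formal positive charge, while the terminal N5 carries the formal negative charge. C6 bears the carbonyl oxygen and is singly bonded to both C9 and C1. Two bonds break and one forms: C9-N4 breaks, C1-C6 breaks and C1-C9 forms, so the methylene carbon C1 and its ring pass from C6 to C9. C6-C9 rises to a double bond, and N4-N5 rises to a triple bond. The products are dinitrogen and a ketene, in which C6 now bears the oxygen and C9 alone, and C9 bears C1 and one hydrogen. Counted from the reactant at its lowest located minimum: electronic energies, gas phase, geometries from B3LYP-D3(BJ)/def2-SVP throughout. -3.9 kcal/mol: by so much this step's barrier moves from M06-2X/def2-TZVP, 37.9 kcal/mol, to ωB97M-V/def2-TZVP, 34.0 kcal/mol. Its class, 107 steps computed alike, has a median of -4.0 kcal/mol for that change, with eight of ten from -4.3 kcal/mol to -3.7 kcal/mol: this step lies inside that span. The barrier at ωB97M-V/def2-TZVP of a next step computed alike is estimated by its barrier at M06-2X/def2-TZVP with the class's median added, give or take 0.3 kcal/mol: it held in eight of ten or more of these steps. With nothing added this step's barriers at M06-2X/def2-TZVP and at ωB97M-V/def2-TZVP lie 3.9 kcal/mol apart; the sum with the median, 33.9 kcal/mol, is 0.1 kcal/mol off, within the allowance. This step belongs to the 107 steps counted.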